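As drawn, the reaction is `CCOC(=O)[C:6]1=[CH:5][CH:9]=[CH:8]C[CH2:1]1>>CCOC(=O)[C:6]1=[CH:1]C[CH2:8][CH:9]=[CH:5]1`. An ethyl ester group sits on C6, a ring carbon double-bonded to C5 and singly bonded to C1. C1 is a methylene carbon bearing H1, and C8 is doubly bonded to C9. The ring of the reactant holds six carbon atoms. The H1-C8 bond forms and the H1-C1 bond breaks. C1-C6 rises to a double bond, C5-C9 rises to a double bond, C6-C5 drops to a single bond and C9-C8 drops to a single bond.

As drawn, from left to right, this step is a [1,5]-sigmatropic hydrogen shift.

From the structures one would expect the ring to hold C1 and C8 close together. The forecaster reasoned that the H1-C1 bond would still be largely broken at the saddle point. The forecaster argued that the ester group should accept electron density from the delocalized array at that point. It concluded that the group should trim the barrier slightly below that of the parent ring. The forecaster reasoned that the ester group in the reactant would be conjugated with both double bonds. It reasoned that in the product the group would be conjugated with the double bond to C1 alone and cross-conjugated with the rest. The forecaster concluded that the shift should be uphill instead of thermoneutral.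

Unless something else is named, an energy here is an electronic energy at ωB97M-V/def2-TZVP on geometries from B3LYP-D3(BJ)/def2-SVP in the gas phase, and a barrier is counted from the reactant at its lowest located minimum. The climb to the saddle point comes out as a barrier of 45.1 kcal/mol in electronic energy above the reactant at its lowest located minimum at ωB97M-V/def2-TZVP//B3LYP-D3(BJ)/def2-SVP in the gas phase. The blind forecast of 36.0 kcal/mol for the barrier in electronic energy above the reactant at its lowest located minimum at ωB97M-V/def2-TZVP//B3LYP-D3(BJ)/def2-SVP in the gas phase lies 9.1 kcal/mol under the calculated value.

The kind of energy comes next. Zero-point energy enters with a barrier of 41.6 kcal/mol in electronic energy with zero-point energy above the reactant at its lowest located minimum at ωB97M-V/def2-TZVP//B3LYP-D3(BJ)/def2-SVP in the gas phase. The enthalpy of activation is the enthalpy of the saddle point minus that of the reactant, with zero-point and thermal terms added to each electronic energy. The calculation places here a barrier of 41.3 kcal/mol in enthalpy above the reactant at its lowest located minimum at ωB97M-V/def2-TZVP//B3LYP-D3(BJ)/def2-SVP in the gas phase. Entropy joins the count in a barrier of 42.0 kcal/mol in free energy (harmonic, 1 atm) above the reactant at its lowest located minimum at ωB97M-V/def2-TZVP//B3LYP-D3(BJ)/def2-SVP in the gas phase. The treatment of low modes appears in a barrier of 42.0 kcal/mol in free energy (low modes after Grimme, 1 atm) above the reactant at its lowest located minimum at ωB97M-V/def2-TZVP//B3LYP-D3(BJ)/def2-SVP in the gas phase. The standard state enters with a barrier of 42.0 kcal/mol in free energy (harmonic, 1 M) above the reactant at its lowest located minimum at ωB97M-V/def2-TZVP//B3LYP-D3(BJ)/def2-SVP in the gas phase. Both treatments meet in a barrier of 42.0 kcal/mol in free energy (low modes after Grimme, 1 M) above the reactant at its lowest located minimum at ωB97M-V/def2-TZVP//B3LYP-D3(BJ)/def2-SVP in the gas phase.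

A second starting point enters the count, with a barrier of 45.1 kcal/mol in electronic energy above the minimum at the reactant end of the path at ωB97M-V/def2-TZVP//B3LYP-D3(BJ)/def2-SVP in the gas phase.

The step ends with a reaction energy in electronic energy between the minima at the two ends of the path at ωB97M-V/def2-TZVP//B3LYP-D3(BJ)/def2-SVP in the gas phase that comes to 1.1 kcal/mol. The calculation also has a reaction energy in electronic energy between the minima at the two ends of the path at B3LYP-D3(BJ)/def2-SVP in the gas phase that comes to 1.7 kcal/mol. It further has a reaction energy in electronic energy between the separate, relaxed molecules of the two sides at ωB97M-V/def2-TZVP//B3LYP-D3(BJ)/def2-SVP in the gas phase that comes to 0.9 kcal/mol. The blind forecast of 2.0 kcal/mol for the reaction energy in electronic energy between the separate, relaxed molecules of the two sides at ωB97M-V/def2-TZVP//B3LYP-D3(BJ)/def2-SVP in the gas phase lies 1.1 kcal/mol over the calculated value and counts as a hit.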